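A: Start with the reactant, `O=[c:5]1[o:2][n:3][c:1](-[c:6]2ccc(-c3ccc(Cl)cc3)o2)[o:4]1`. Its heterocycle is a five-membered ring holding two carbons, two oxygens and one nitrogen.

B: What sits on those ring atoms?

A: C5 carries the carbonyl oxygen outside the ring and has O2 and O4 as ring neighbours. N3 is bonded to O2 and to C1. C1 carries the substituent, a furan ring attached through C6, and the furan has a para-chlorophenyl group on its other carbon next to the furan oxygen.

B: And the reaction as drawn?

A: It is `O=[c:5]1[o:2][n:3][c:1](-[c:6]2ccc(-c3ccc(Cl)cc3)o2)[o:4]1>>O=[C:5]=[O:2].Clc1ccc(-c2cc[c:6]([N:3]=[C:1]=[O:4])o2)cc1`.

B: The step drawn here, read from left to right, is a loss of carbon dioxide from a dioxazolone to an isocyanate (the Lossen type).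

A: Read the labels across the arrow. C5 and O2 leave with the carbonyl oxygen as `O=C=O`. N3, C1 and O4 stay with the furan as the chain in `[O:4]=[C:1]=[N:3][c:6]1ccc(-c2ccc(Cl)cc2)o1`, where C6 bears N3.

B: Which bonds does that take?

A: C6-N3 forms. C6-C1, N3-O2 and C5-O4 break. C1-O4 rises to a double bond, and O2-C5 rises to a double bond as well.

B: So C6 swaps C1 for N3 as its neighbour, and the ring is gone. Which conventions do we go by?

A: For the energies, unless something else is named, barriers are counted from the minimum at the reactant end of the path and given in electronic energy, in the gas phase, at B3LYP-D3(BJ)/def2-SVP. For the bonds, charges are IAO charges and bond orders are Wiberg bond orders in the IAO basis.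

B: Take me along the path, from the reactant end.

A: Look at N3-O2 and C5-O4 in the ring, with C6-N3 beside them: at 25% of the stretch of the path in which the bonds change, the electronic energy at B3LYP-D3(BJ)/def2-SVP in the gas phase is 37.5 kcal/mol above the minimum at the reactant end of the path, with C6-N3 at 2.15 Å (bond order 0.14), C6-C1 at 1.48 Å (0.93), N3-O2 at 1.85 Å (0.50), C5-O4 at 1.87 Å (0.40).

B: Where does the transition state lie?

A: The transition state is reached at 31% of the stretch of the path in which the bonds change. Judged by how far the bond changes have come at the transition state, 43% on average (under 40% early, over 60% late), the transition state is central; the per cent of the stretch says where it lies on the way, which is another measure.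

B: How high is it?

A: The climb comes out as a 38.9 kcal/mol barrier at B3LYP-D3(BJ)/def2-SVP in the gas phase, in electronic energy, above the minimum at the reactant end of the path. Beside it stands a 42.9 kcal/mol barrier at ωB97M-V/def2-TZVP//B3LYP-D3(BJ)/def2-SVP in the gas phase, in electronic energy, above the minimum at the reactant end of the path.

B: Do the bonds change together or one after the other?

A: Along the path C5-O4 and N3-O2 change together. As for the bonds at C6, along the path C6-N3 lags behind C5-O4, and along the path C6-C1 lags behind N3-O2. The path has a single stage.

B: Turn to C6, the atom that holds C1 in the reactant and N3 in the isocyanate.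

A: Look at C6-N3 and C6-C1 here: at 51% of the stretch of the path in which the bonds change, the electronic energy at B3LYP-D3(BJ)/def2-SVP in the gas phase is 27.0 kcal/mol above the minimum at the reactant end of the path, with C6-N3 at 1.80 Å (bond order 0.53), C6-C1 at 1.52 Å (0.75), N3-O2 at 2.28 Å (0.05), C5-O4 at 2.22 Å (0.09). At 51% of that stretch the path is not yet at its end: the energy there lies 74.8 kcal/mol above the minimum at the product end of the path. The whole step carries a reaction energy of -47.8 kcal/mol at B3LYP-D3(BJ)/def2-SVP in the gas phase, in electronic energy, between the minima at the two ends of the path.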